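On the left of `C[N+:2](C)([CH2:4][CH3:3])[CH-:1]c1ccco1>>[CH2:3]=[CH2:4].C[N:2](C)[CH2:1]c1ccco1`, N2 carries a formal positive charge and four carbon groups: two methyl groups, an ethyl group and C1. C1, directly beside it, carries the formal negative charge, one hydrogen and a furan ring, joined at the ring carbon next to the ring oxygen. The ethyl group is bound to N2 through C4, and its other carbon, C3, is a methyl end that bears H3.

As drawn, from left to right, this step is an alpha',beta elimination of a free ammonium ylide over five centres, the ylide carbon taking the beta hydrogen, giving an alkene and a tertiary amine.

The H3-C3 bond breaks and the H3-C1 bond forms. The C4-N2 bond breaks in the same step, and the C3-C4 bond rises to a double bond. The products are ethene, `[CH2:3]=[CH2:4]`, with C3 and C4 joined by that double bond, and the tertiary amine `C[N:2](C)[CH2:1]c1ccco1`. In the amine, N2 is neutral and bears three carbon groups, and C1 is neutral and bears two hydrogens, the former H3 being the new one, beside the furan ring.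

The two barriers are taken from the reactant at its lowest located minimum; one level serves throughout, B3LYP-D3(BJ)/def2-SVP in the gas phase, for geometries and harmonic frequencies too; in this class one molecule passes through the saddle point. The energy that vibrations keep at absolute zero, the zero-point energy, differs between starting point and saddle point: that difference is added to the electronic barrier. This step's barrier is 10.0 kcal/mol in electronic energy and 6.5 kcal/mol with zero-point energy: a correction of -3.5 kcal/mol. -3.2 kcal/mol is the median correction over 35 of the class's steps, and -4.0 kcal/mol to -1.6 kcal/mol holds four in five of them; the step told here lies inside that range. The rule to carry over: electronic barrier less 3.2 kcal/mol gives the barrier with zero-point energy, within 1.6 kcal/mol for at least four in five counted steps. Applied here the rule yields 6.8 kcal/mol, the calculation 6.5 kcal/mol; that leaves 0.3 kcal/mol, which is inside the margin. On the same geometries the more reliable ωB97M-V/def2-TZVP gives this step an electronic barrier of 20.8 kcal/mol.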